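Look first at the two reactants as drawn, `[CH2:8]=[CH:1][O:5][CH2:3][C:9]#[C:2]c1ccc([N+](=O)[O-])cc1` and `[CH2:8]=[CH:1][O:5][CH2:3][C:9]#[C:2]CC#N`. In each, a vinyl group sits on O5, O5 sits on the methylene C3, and C3 sits on the alkyne carbon C9. Which bonds must change? C8-C2 forms and O5-C3 breaks, and the reacting atoms make a ring of six. Where does the change sit? It sits on C2, the other alkyne carbon, an atom that gains a bond. One member carries a 4-nitrophenyl group on C2, bonded there through a ring carbon. The other carries a cyanomethyl group, with a methylene between C2 and the cyano group.

What would you expect from the structures alone? The forecaster reasoned that C2 would take on negative charge at the transition state. It expected the 4-nitrophenyl group to spread that charge through the ring and on to the nitro group. It thought the cyano group would act only inductively across the methylene. The forecaster concluded that the 4-nitrophenyl member would have the lower barrier. It guessed a definite size for the gap as well.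

Barriers are counted from the minimum at the reactant end of the path; unless something else is named they are given in electronic energy, in the gas phase, at ωB97M-V/def2-TZVP//B3LYP-D3(BJ)/def2-SVP. On the direction of the effect, the blind forecast that the 4-nitrophenyl member would have the lower barrier does not hold: the barrier in electronic energy above the minimum at the reactant end of the path at ωB97M-V/def2-TZVP//B3LYP-D3(BJ)/def2-SVP in the gas phase for the cyanomethyl member, 31.2 kcal/mol, is lower than that for the 4-nitrophenyl member, 32.6 kcal/mol. The blind forecast of 2.5 kcal/mol for the gap by which the 4-nitrophenyl member would lie below the other, both barriers taken in electronic energy above the minimum at the reactant end of the path at ωB97M-V/def2-TZVP//B3LYP-D3(BJ)/def2-SVP in the gas phase, came out 3.9 kcal/mol too large. Going from the 4-nitrophenyl group to the cyanomethyl group on C2, the barrier in electronic energy above the minimum at the reactant end of the path at ωB97M-V/def2-TZVP//B3LYP-D3(BJ)/def2-SVP in the gas phase of the cyanomethyl member lies 1.4 kcal/mol below that of the 4-nitrophenyl member.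

Now the transition states. The group stands on C2. The bond to ask about next is C8-C2. C8-C2 at the transition state of the cyanomethyl member, 2.07 Å, is shorter than that bond at the transition state of the 4-nitrophenyl member, 2.21 Å. And O5-C3, the bond that breaks? O5-C3 at the transition state of the cyanomethyl member, 1.68 Å, is shorter than that bond at the transition state of the 4-nitrophenyl member, 1.82 Å.

One convention before you go on: the bond orders are of Wiberg's kind, in the IAO basis, at B3LYP-D3(BJ)/def2-SVP. How far have the two bonds come? The mean share of their change in bond order that the two forming and breaking bonds have made at the transition state of the 4-nitrophenyl member, 40%, and that at the transition state of the cyanomethyl member, 38%, are about the same. Where does each saddle point stand on its path? The transition state of the 4-nitrophenyl member is central, and the transition state of the cyanomethyl member is early. How evenly do the two bonds change? The synchronicity at the transition state of the cyanomethyl member, 0.91, is larger than that at the transition state of the 4-nitrophenyl member, 0.84.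

Where does each step end? In the calculation, the reaction energy in electronic energy between the minima at the two ends of the path at ωB97M-V/def2-TZVP//B3LYP-D3(BJ)/def2-SVP in the gas phase for the 4-nitrophenyl member, -20.5 kcal/mol, is higher than that for the cyanomethyl member, -22.0 kcal/mol. The calculation also gives a barrier for the 4-nitrophenyl member of 28.2 kcal/mol in electronic energy above the minimum at the reactant end of the path at B3LYP-D3(BJ)/def2-SVP in the gas phase. Beside it stands a barrier for the cyanomethyl member of 27.3 kcal/mol in electronic energy above the minimum at the reactant end of the path at B3LYP-D3(BJ)/def2-SVP in the gas phase.

Does the barrier go along with the C8-C2 distance at the transition state?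

In this pair the lower barrier in electronic energy above the minimum at the reactant end of the path at ωB97M-V/def2-TZVP//B3LYP-D3(BJ)/def2-SVP in the gas phase goes with the shorter C8-C2 distance at the transition state.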